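The hydrogen member: `[CH2:2]=[N+:4]=[N-:9].FC(F)[C:3]#[CH:1]>>FC(F)[C:3]1=[CH:1][CH2:2][N:4]=[N:9]1`. The tert-butyl member: `CC(C)(C)[CH:2]=[N+:4]=[N-:9].FC(F)[C:3]#[CH:1]>>CC(C)(C)[C@H:2]1[N:4]=[N:9][C:3](C(F)F)=[CH:1]1`.

As drawn, from left to right, either reaction is a 1,3-dipolar cycloaddition of a diazo compound to an alkyne.

Both reactions share the alkyne, which carries a difluoromethyl group on C3 and a hydrogen on C1, and both share the diazo unit of C2, N4 and N9, with the formal positive charge on N4 and the formal negative charge on N9. In each reaction two bonds form: C2-C1 and N9-C3. No bond breaks outright. C1-C3 drops from a triple to a double bond and C2-N4 drops to a single bond, while N4-N9 is drawn double on both sides. The drawn products carry no formal charges.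

The one group that is changed sits on C2, an atom that gains a bond. The hydrogen member starts from diazomethane, whose C2 carries two hydrogens. The tert-butyl member has a tert-butyl group in place of one of them.

Each product is a five-membered ring of C3, C1, C2, N4 and N9, with the difluoromethyl group on C3. In the product of the hydrogen member, C2 is a saturated ring carbon with two hydrogens. In the product of the tert-butyl member, C2 is a saturated ring carbon with one hydrogen and the tert-butyl group, and it is a stereocentre.

The numbers compared are barriers at B3LYP-D3(BJ)/def2-SVP in the gas phase; at 1.0 kcal/mol or less a gap counts as too close to call; no structure is optimised anew for the other kind of energy: geometries and harmonic frequencies are those of B3LYP-D3(BJ)/def2-SVP; for either member a barrier is the height above the separated molecules; zero-point-corrected means that the zero-point energy of the harmonic vibrations is added to the electronic energy.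

In electronic energy one finds a barrier of 9.6 kcal/mol for the hydrogen member and of 6.3 kcal/mol for the tert-butyl member; the gap is 3.3 kcal/mol, and the lower barrier is the tert-butyl member's.

In the zero-point-corrected energy the barrier is 11.2 kcal/mol for the hydrogen member and 7.3 kcal/mol for the tert-butyl member; between the two lies a gap of 3.9 kcal/mol, the tert-butyl member being the lower.

With the change of the kind of energy the hydrogen member's barrier moves by +1.6 kcal/mol and the tert-butyl member's by +1.0 kcal/mol; taken as the tert-butyl member's barrier less the hydrogen member's, the gap is -3.3 kcal/mol in electronic energy and -3.9 kcal/mol in the zero-point-corrected energy, a move of 0.6 kcal/mol.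

For the 327 pairs counted in this class, which 313 reactions make up, barriers move by 1.1 kcal/mol in the median, gaps by 0.2 kcal/mol, each taken without its sign; in eight of ten pairs the gap moves by 0.3 kcal/mol at most; the order that is called in electronic energy, in 226 pairs, stands in the zero-point-corrected energy in 219, is turned round in none and is too close to call in 7; this pair is one of those counted.

Should a further pair of this class come up, the gap in electronic energy stands for the gap in the zero-point-corrected energy, give or take 0.3 kcal/mol in eight cases of ten; against a gap's 0.2 kcal/mol, a barrier's own median move is 1.1 kcal/mol: twice as much or more; how true the harmonic treatment is lies outside these numbers.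

For this pair the gap's move is 0.6 kcal/mol: beyond the 0.3 kcal/mol that covers eight cases of ten; and the order stands: the lower barrier is the tert-butyl member's in electronic energy and in the zero-point-corrected energy.

How often such an estimate holds was counted on some computed cases of the class; for further cases it may hold less often.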